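The bonds to make and to break are read from the reaction `c1cncc(C/[C:5](=[O+:6]/[O-:9])[CH2:1]c2cccnc2)c1>>c1cncc(C/[C:5]([O:6][OH:9])=[CH:1]/c2cccnc2)c1`: H1-O9 forms and H1-C1 breaks. As drawn, from left to right, this step is a 1,4-shift of a hydrogen from the syn alkyl group of a carbonyl oxide to its end oxygen. The reactant is a carbonyl oxide, neutral overall: C5 is double-bonded to O6, which carries a formal positive charge, and O6 is singly bonded to O9, which carries a formal negative charge. C5 holds two substituents that are alike as drawn, each a methylene group bearing a pyridine ring, joined at the ring carbon meta to the ring nitrogen. One of these methylene carbons is C1, which holds H1, a second hydrogen and its ring; the other methylene carbon carries no label. The chain that links the two ends of the shift runs C1, C5, O6, O9, and H1 is the hydrogen that passes from its one end to its other. C1-C5 rises to a double bond and C5-O6 drops to a single bond, and both formal charges are gone from the product, a neutral hydroperoxide. In it, O9 now bears the former H1, C1 bears one hydrogen and its ring, and C5 bears O6 and the unlabelled methylene group. O6 and the ring on C1 stand cis across the new double bond. Both barriers are electronic energies in the gas phase, counted from the reactant at its lowest located minimum, on geometries from B3LYP-D3(BJ)/def2-SVP. The barrier of this step: 15.5 kcal/mol at B3LYP/def2-SVP; 19.7 kcal/mol at B3LYP-D3(BJ)/def2-SVP; the move, +4.2 kcal/mol. Over 52 steps of the class, computed alike, that change has a median of +0.2 kcal/mol; its middle eight tenths run from -0.6 kcal/mol to +1.9 kcal/mol: this step lies over the upper end of that span. The class's median move is small, +0.2 kcal/mol, so it is the allowance that counts; for a next step of this class computed alike, add the class's median to its barrier at B3LYP/def2-SVP and allow 1.7 kcal/mol either way for the barrier at B3LYP-D3(BJ)/def2-SVP: eight of ten or more of the counted steps lay inside. This step's own two misses: 4.2 kcal/mol with nothing added, 4.0 kcal/mol with the median added (15.7 kcal/mol against 19.7 kcal/mol); the second is outside the allowance. This step is itself among the 52 steps counted.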